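The question is how high the barrier is for the step `C1CNCCN1c1c2c(n[c:4](n1)[Cl:2])c(cs2)-c1ccccc1.c1[n-:5]ccc1>>[Cl-:2].c1c[n:5](-[c:4]2nc3c(-c4ccccc4)csc3c(N3CCNCC3)n2)cc1` and how long C4-N5 and Cl2-C4 are at the saddle point.

On seeing the structures, the forecaster reasoned that the two ring nitrogens flanking C4 would pull electron density from that carbon and would make it an activated position. The forecaster argued that the piperazine nitrogen would donate into the ring and would reduce its electrophilicity. It thought that the fused thiophene would add little activation. The forecaster judged the pyrrolide a modest nucleophile because its charge would be stabilized by its own ring. Chloride should be a good leaving group, and the forecaster inferred that an addition adduct on this ring would be poorly stabilized. The forecaster concluded that the step would run through one nearly concerted transition state. It reasoned that electrostatic binding between the two partners would do nothing to reduce the barrier. It expected some of that binding to be given up at the saddle point, and it inferred its figure for the barrier from these points. The forecaster reasoned that a weak nucleophile would need considerable bond formation before chloride could depart. N5 should be substantially bonded to C4 at the transition state, and the Cl2-C4 bond should be stretched but should stay unbroken.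

In the drawn reaction the C4-N5 bond forms and the Cl2-C4 bond breaks. What happens here is an attack by an anion on an aromatic carbon that bears a halogen.

Both energies and geometries are those of a neural network potential named OrbMol v2. Numbers mean gas-phase electronic energy, measured from the complex of both partners.

The overall energy of the step comes to a -34.0 kcal/mol reaction energy, from the first minimum to the last, the products staying together as one complex. For the step as drawn, the calculation gives a barrier of 17.4 kcal/mol. The blind guess of 16.0 kcal/mol for the barrier came out 1.4 kcal/mol too low. One conformer and arrangement of the partners was followed, and a lower one may exist.

Now the two bonds. GFN2-xTB gave charges and Wiberg bond orders. In the product picture the computed structure has C4-N5 of length 1.42 Å at the product end of the path. The saddle point has C4-N5 at 2.08 Å in the transition state. The guess of 1.83 Å for C4-N5 came out 0.25 Å too short. That same structure carries a C4-N5 bond order of 0.35.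

The other bond remains. The saddle point shows a Cl2-C4 bond order of 0.92. The reactant picture has Cl2-C4 at 1.76 Å in the path's first minimum, and the saddle point has Cl2-C4 at 1.77 Å in the transition structure. The forecast of 2.10 Å for Cl2-C4 came out 0.33 Å too long. The potential was trained to match ωB97M-V with def2-TZVPD. The energy of the saddle point was lowered by three tenths of a kcal/mol, to agree with DFT on steps of this kind.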